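Exam question: for the step `CCC[C:3]#[N+:1][S-:8].FC(F)(F)[C:4]#[N:2]>>CCC[c:3]1[n:1][s:8][c:4](C(F)(F)F)[n:2]1`, which bonds change, what does the transition state look like, and how high is the barrier?

Answer: C3-N2 and S8-C4 have to form, and these are the two new bonds of the step. No atom leaves either reactant, and C3-N1 and N2-C4, each drawn triple on the left, remain as links of the new ring. The product is a ring of five atoms. As drawn, from left to right, this step is a 1,3-dipolar cycloaddition of a nitrile sulfide to a cyano group. Partner A is `CCC[C:3]#[N+:1][S-:8]`, which bears N1, C3 and S8, and partner B is `[N:2]#[C:4]C(F)(F)F`, which bears N2 and C4.

The end atoms of partner A are C3 and S8, with a positive formal charge drawn on N1 and a negative one on S8. C3 bears a propyl chain, and C4 of partner B bears the trifluoromethyl group. Three matters are open from the drawing. Does the path pass through an intermediate? How far has each bond come at the saddle point? Which partner gives electrons?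

On the intermediate, the path has a single stage, and the saddle point has a single imaginary frequency of 279i cm-1. The optimised structure there has 2.23 Å for C3-N2 and 2.48 Å for S8-C4 at the transition state. At the other end of the path stand C3-N2 measuring 1.38 Å at the product end of the path and S8-C4 measuring 1.74 Å.

Next comes the progress of each bond. Bond orders are Wiberg bond orders in the IAO basis and charges are IAO charges, at B3LYP-D3(BJ)/def2-SVP. The two forming bonds carry a bond order of 0.21 for C3-N2 at the transition state and a bond order of 0.30 for S8-C4. The two bonds drawn triple carry a bond order of 2.29 for C3-N1 and a bond order of 2.59 for N2-C4. In terms of progress, C3-N2 has made 17% of its change in bond order, and S8-C4 has made 24% of its change in bond order. The pair has a synchronicity of 0.82 at the transition state. Where does this place the structure between reactants and product? The saddle point is early.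

For the direction of electron flow, the frontier orbitals come in: the gap from the HOMO of partner A to the LUMO of partner B at B3LYP-D3(BJ)/def2-SVP, 4.8 eV, is smaller than the gap from the HOMO of partner B to the LUMO of partner A at B3LYP-D3(BJ)/def2-SVP, 10.4 eV. The atoms at the two ends of the story are S8 and N2. The path starts with S8 with a charge of -0.14 e at the reactant end of the path and N2 with a charge of -0.19 e, and the saddle point has S8 with a charge of 0.02 e at the transition state and N2 with a charge of -0.27 e.

Energies remain. The setting, unless another is named: free energy (harmonic, 1 M), ωB97M-V/def2-TZVP//B3LYP-D3(BJ)/def2-SVP, the gas phase, with a barrier measured from the complex of the two partners. What does it cost to bend each partner into shape? In the calculation, the electronic distortion energy of partner B at B3LYP-D3(BJ)/def2-SVP in the gas phase, 7.6 kcal/mol, is smaller than that of partner A, 13.0 kcal/mol. Set against this cost stands an electronic interaction energy of -23.2 kcal/mol between the two distorted partners at the transition state at B3LYP-D3(BJ)/def2-SVP in the gas phase.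

How high is the climb? The calculation gives a barrier that comes to 8.3 kcal/mol above the complex of the two partners, in free energy (harmonic, 1 M) at ωB97M-V/def2-TZVP//B3LYP-D3(BJ)/def2-SVP in the gas phase.

Where does the step end? It ends with a reaction energy of -51.5 kcal/mol between the minima at the two ends of the path, in free energy (harmonic, 1 M) at ωB97M-V/def2-TZVP//B3LYP-D3(BJ)/def2-SVP in the gas phase.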